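How high is the barrier for this step? Start with the drawing. `[RhH:5]<-1(<-[CH2:1]=[CH:2]1C[C@@H](n1nnc(c1)/C=C/C(=O)NO)/C=C/c1ccccc1)(<-[P](C(C)C)(C(C)C)C(C)C)(<-[C-:4]#[O+])<-[C-]#[O+]>>[Rh:5](<-[C-]#[O+])(<-[C-:4]#[O+])(<-[P](C(C)C)(C(C)C)C(C)C)[C@@H:2](C[C@H](/C=C/c1ccccc1)n1nnc(/C=C/C(=O)NO)c1)[CH3:1]` An arrow marks a ligand atom that lends electrons to the metal, and arrows from neighbouring carbons stand for one side-on hold. What sits on the metal? At the start Rh5 carries triisopropylphosphine and two carbon monoxide ligands, and H5 and the alkene complete the set. Follow the chain from C2: a methylene leads to a stereocentre bearing a styryl group and a triazole ring, and that ring carries an alkenyl hydroxamic acid side chain. In kind, the step is an insertion of an alkene into a rhodium-hydrogen bond that gives the branched alkyl. Which bonds change? By the drawing, C1-H5 forms, and Rh5-H5 and Rh5-C1 break. The alkene starts turned across the bond from Rh5 to H5 and must line up on the way. Where do the numbers come from? A neural network potential named OrbMol v2 produced geometries and energies.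

Before any result, take the blind forecast, made from the kind of step, the drawing and a short note on the start, with no number in view. The forecaster read the start as a crowded hydride with a full shell of electrons, and reckoned that turning the alkene about its bond to the metal would make up much of the barrier. It took the carbon monoxide ligands as strong acceptors, which made the hydride less hydridic yet favoured the passage to an alkyl with fewer ligands on the metal. It thought the bulky triisopropylphosphine would gain some relief as coordination fell, but would clash with the branched alkyl forming at C2, pushing the barrier up a little compared with the linear route. For the finish it weighed the new carbon-hydrogen bond against the lost alkene hold, the open site on the metal and the hindered alkyl, allowed for some help from an agostic contact, and judged the energy almost balanced, slightly uphill. A balanced step and an easily bent metal-hydrogen bond led it to picture a saddle point with the hydrogen shared among the metal and C1, the bond from Rh5 to H5 stretched only modestly and the distance from C1 to H5 still long.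

What did the calculation find? OrbMol v2 was fitted to ωB97M-V/def2-TZVPD, and a small network trained at this level on like steps corrected the electronic energies. Zero-point energy is missing from the electronic energies, and a hydrogen moves in this step. Counting starts at the starting minimum, in gas-phase electronic energy. The step passes through a saddle point 15.7 kcal/mol above the start. One starting conformer lies behind the barrier. The guess for the barrier, 12.0 kcal/mol, ended up 3.7 kcal/mol too low. The end lies 7.2 kcal/mol below the start, which leaves a return barrier of 22.9 kcal/mol. The guess for end minus start, 2.0 kcal/mol, lay 9.2 kcal/mol too high.

What does the top look like? At the outset Rh5-H5 is 1.56 Å, at the top 1.61 Å, and C1-H5 is 1.63 Å at the top and 1.09 Å at the finish. The forecast of 1.63 Å for Rh5-H5 in the transition structure proved 0.02 Å too long, and on C1-H5 in the transition state the forecaster offered 1.70 Å, which is 0.07 Å too long. At the top Rh5-C1 is 2.25 Å, and Rh5-C2 measures 2.13 Å at the top. At the top C2-C1 stands at 1.43 Å; it is 1.39 Å at the outset and 1.53 Å at the finish. The angle C2-Rh5-H5 measures 78° at the top, and the angle Rh5-H5-C1 measures 88° at the top. Rh5-C4 goes from 1.92 Å at the outset to 1.96 Å at the top. Keep the limits of the work in view as well. One arrangement of the ligands was computed. The earlier and later steps of the cycle were not calculated.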